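`[N-:1]=[N+:8]=[O:2].C1CC1[CH:3]=[CH2:6]>>C1CC1[C@@H:3]1[N:1]=[N:8][O:2][CH2:6]1`

`[N-:1]=[N+:8]=[O:2].COC(=O)O[CH:3]=[CH2:6]>>COC(=O)O[C@H:3]1[N:1]=[N:8][O:2][CH2:6]1`

Each of the two reactions drawn here, read from left to right, is a 1,3-dipolar cycloaddition of nitrous oxide to an alkene.

One group is swapped between the two structures, and it stands on C3: a three-membered carbon ring in the cyclopropyl member, and in the methoxycarbonyloxy member a methyl carbonate joined to C3 through one of its oxygen atoms. The rest of the drawing is common to both. Nitrous oxide is a chain of three atoms, N1, N8 and O2, drawn with a negative charge on the end nitrogen N1 and a positive charge on the central nitrogen N8. Each alkene has its carbon-carbon double bond between C3 and C6; C6 is a methylene end, and C3 carries one hydrogen and the swapped group. Two bonds form in each reaction: O2-C6 and N1-C3. C6-C3 drops to a single bond, and O2-N8 drops to a single bond. The swapped group therefore sits directly on a reacting carbon, an atom that gains a bond to nitrogen. Each product is a five-membered ring that runs from C3 through N1, N8, O2 and C6 back to C3, with a nitrogen-nitrogen double bond and no formal charges. The swapped group stays on C3 as the ring's one substituent.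

For either member a barrier is the height above the separated molecules; all barriers here are electronic energies from one level, B3LYP-D3(BJ)/def2-SVP; one set of geometries, from the gas phase, serves both media; no lower barrier is named where the two lie within 1.0 kcal/mol.

The barriers in the gas phase are 24.8 kcal/mol for the cyclopropyl member and 28.1 kcal/mol for the methoxycarbonyloxy member; between the two lies a gap of 3.3 kcal/mol, the cyclopropyl member being the lower.

In a conductor-like polarizable continuum model of acetonitrile, the cyclopropyl member has a barrier of 24.9 kcal/mol and the methoxycarbonyloxy member one of 28.0 kcal/mol: the cyclopropyl member has the lower barrier, by 3.1 kcal/mol.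

Going from the gas phase to the conductor-like model of acetonitrile, the barrier of the cyclopropyl member moves by +0.1 kcal/mol, that of the methoxycarbonyloxy member by -0.1 kcal/mol; the gap between the two, counted as the methoxycarbonyloxy member's barrier less the cyclopropyl member's, changes from +3.3 kcal/mol to +3.1 kcal/mol, by 0.2 kcal/mol.

Across 107 counted pairs of 124 reactions in this class, a gap moves by 0.5 kcal/mol in the median where a barrier moves by 0.4 kcal/mol (sizes alone), and by 1.0 kcal/mol or less in eight pairs of ten; counted over the 56 pairs whose gap is called in the gas phase: the same order in the conductor-like model of acetonitrile in 54, the other order in none, too close to call in 2; this pair is one of those counted.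

Where a further pair of the class comes in, the gap in the conductor-like model of acetonitrile is estimated as the gap in the gas phase, plus or minus 1.0 kcal/mol in eight cases of ten; a single barrier moves no further here than a gap: 0.4 kcal/mol in the median against 0.5 kcal/mol; the 1.0 kcal/mol comes from the spread of the gaps' moves and says nothing of the error of the continuum model.

The gap of this pair moves by 0.2 kcal/mol, which lies within the 1.0 kcal/mol that covers eight cases of ten; the cyclopropyl member has the lower barrier in the gas phase and in the conductor-like model of acetonitrile alike: the order holds.

How often such an estimate holds was counted on some computed cases of the class; for further cases it may hold less often.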